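Which bonds change in `CC[C:8](=[O:7])[CH2:9][B:5](OC)OC>>CC[C:8]([O:7][B:5](OC)OC)=[CH2:9]`, and what stands on each side of the arrow?

Start with the two drawn changes at boron: B5-O7 forms and B5-C9 breaks. The step drawn here, read from left to right, is a 1,3-shift of boron from carbon to oxygen in an alpha-boryl ketone. In the same step, C9-C8 rises to a double bond and C8-O7 drops to a single bond.

Now take each side in turn. On the left of the arrow stands a ketone. Its carbonyl carbon, C8, is double-bonded to O7, a terminal oxygen, and carries an ethyl group and the methylene carbon C9. C9 has two hydrogens, and its remaining neighbour is B5. B5 has three neighbours in this molecule: C9 and the oxygens of two methoxy groups.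

On the right of the arrow stands an enol borate, with no carbonyl group left. C8 carries the ethyl group and O7, and it is double-bonded to C9, which is now a terminal methylene with two hydrogens. O7 has become a bridge between C8 and B5. All three neighbours of B5 are now oxygens: O7 and the two methoxy oxygens. Both molecules are neutral as drawn, and they are isomers.

Each reaction energy is taken between the reactant and the product, each at its lowest located minimum; the energies are electronic, in the gas phase; the geometries come from B3LYP-D3(BJ)/def2-SVP and stay the same at both levels. The reaction energy of this step is -13.2 kcal/mol at M06-2X/def2-TZVP, -9.7 kcal/mol at ωB97M-V/def2-TZVP; that is a shift of +3.5 kcal/mol. Over 68 counted steps of this class, the median shift is +2.8 kcal/mol, with eight of ten between +2.5 kcal/mol and +3.6 kcal/mol; among those counted, this step lies inside that span. Given a further step of the class, add 2.8 kcal/mol to its reaction energy at M06-2X/def2-TZVP to estimate the one at ωB97M-V/def2-TZVP, give or take 0.8 kcal/mol, as far as that span reaches from the median; that margin is on the change of level alone. Applied to this step, the rule turns -13.2 kcal/mol into -10.4 kcal/mol (plus 2.8 kcal/mol), where ωB97M-V/def2-TZVP gives -9.7 kcal/mol, 0.7 kcal/mol away, inside the margin.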